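`[H]/N=[CH:1]/[CH2:9]C`

An imine nitrogen that bears one hydrogen of its own sits on C1, and a methyl group sits on C9, the neighbouring carbon. In `[H]/N=[CH:1]/[CH2:9]C`, C1 also carries H1, and C9 carries H9 and a second hydrogen. The three carbons form an open chain, with the imine group at one end and the methyl group at the other.

What does the step do as a whole? One molecule gives two, with no partner taking part: the reaction as drawn is `[H]/N=[CH:1]/[CH2:9]C>>C[CH:9]=[C:1]=N.[H][H]`.

Steps of two public data sets, computed anew, with the same pattern of forming, breaking and order-changing bonds between the same elements make up its class.

Which bonds break? Two of them do: C9-H9 and C1-H1. Each of the two neighbouring carbons gives up one hydrogen. The second hydrogen on C9 stays in place, and so does the hydrogen on the nitrogen.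

Where do the two departing hydrogens go? They join each other. H1-H9 forms, and the pair leaves as `[H][H]`, a molecule of dihydrogen. This is the one new sigma bond of the step, and it joins two atoms that started out on different carbons.

Which atoms take part at the saddle point? C1, C9, H9 and H1 are the reacting atoms, and at the saddle point they form a ring of four atoms.

What is left of the imine? C9-C1 rises to a double bond, which gives `C[CH:9]=[C:1]=N`, a ketenimine. C1 now bears double bonds to C9 and to the nitrogen, and it bears no hydrogen. C9 now bears one hydrogen and the methyl group.

Counted from the minimum at the reactant end of the path: electronic energies, gas phase, geometries from B3LYP-D3(BJ)/def2-SVP throughout.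

Between B3LYP/def2-SVP and B3LYP-D3(BJ)/def2-SVP this step's barrier moves by -0.6 kcal/mol: from 94.4 kcal/mol to 93.8 kcal/mol.

Eight of ten of the 89 steps of its class computed alike show a move between -1.2 kcal/mol and -0.2 kcal/mol, with a median of -0.6 kcal/mol: this step lies inside that span.

A next step of this class computed alike: its barrier at B3LYP/def2-SVP plus the class's median, give or take 0.6 kcal/mol, is what to expect at B3LYP-D3(BJ)/def2-SVP: it held in eight of ten or more of these steps.

For this step the sum is 93.8 kcal/mol and the barrier at B3LYP-D3(BJ)/def2-SVP 93.8 kcal/mol: 0.0 kcal/mol apart, within the allowance; with nothing added the two barriers lie 0.6 kcal/mol apart; this step is one of the 89 steps counted.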